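`C/[N:3]=[N+:7](\C)[N-:2]c1ccc(F)cc1.C[C:9]#[CH:6]>>C[N:3]1[N:7](C)[N:2](c2ccc(F)cc2)[C:9](C)=[CH:6]1`

`C/[N:3]=[N+:7](\C)[N-:2]c1ccc(F)cc1.FC(F)(F)[C:9]#[CH:6]>>C[N:3]1[N:7](C)[N:2](c2ccc(F)cc2)[C:9](C(F)(F)F)=[CH:6]1`

Each of the two reactions drawn here, read from left to right, is a 1,3-dipolar cycloaddition of an azimine to an alkyne.

The azimine is the same molecule in the methyl member and the trifluoromethyl member: an open chain of three nitrogens, N3, N7 and N2. N3 carries a methyl group and is double-bonded to N7, which carries a second methyl group and the formal positive charge. N7 is singly bonded to N2, which carries the formal negative charge and a para-fluorophenyl ring. The partner in each member is a terminal alkyne with the triple bond C6-C9, and C6 bears a hydrogen atom. Two new bonds link the partners: N3-C6 forms at one end of the chain, and N2-C9 forms at the other. No bond breaks. N3-N7 drops to a single bond, and C6-C9 drops to a double bond. The one group that is changed stands on C9: the alkyne of the methyl member, propyne, has a methyl group there, and the alkyne of the trifluoromethyl member has a trifluoromethyl group. This group sits directly on a reacting atom, the alkyne carbon that gains the bond to N2. Each product is a neutral five-membered ring made up of N3, N7, N2, C9 and C6, with the formal charges gone.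

The level B3LYP-D3(BJ)/def2-SVP and the gas phase apply to every barrier here; both kinds of energy are computed on one set of geometries, optimised at B3LYP-D3(BJ)/def2-SVP, with the harmonic frequencies from there; either member's barrier starts from the separated molecules; two barriers that lie 1.0 kcal/mol or less apart count as too close to call; a free energy here means 298.15 K and an ideal gas at 1 atm for every molecule; at the saddle point the two molecules move as one: of two molecules' translation and rotation only one molecule's is left, and the free energy counts that loss where the electronic energy does not.

In electronic energy, the methyl member has a barrier of 11.0 kcal/mol and the trifluoromethyl member one of 3.3 kcal/mol; the trifluoromethyl member's is the lower by 7.7 kcal/mol.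

In free energy the calculation gives 23.8 kcal/mol for the methyl member and 16.2 kcal/mol for the trifluoromethyl member; the trifluoromethyl member's is the lower by 7.6 kcal/mol.

The methyl member's barrier moves by +12.8 kcal/mol from electronic energy to free energy, the trifluoromethyl member's by +12.9 kcal/mol; the trifluoromethyl member's barrier less the methyl member's makes a gap of -7.7 kcal/mol before the change and of -7.6 kcal/mol after, a move of 0.1 kcal/mol.

Across 532 counted pairs of 359 reactions in this class, barriers move by 13.1 kcal/mol in the median, gaps by 0.5 kcal/mol, each taken without its sign; in eight of ten pairs the gap moves by 1.0 kcal/mol at most; counted over the 355 pairs whose gap is called in electronic energy: the same order in free energy in 315, the other order in 1, too close to call in 39; this pair is one of those counted.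

When a further pair of the class is taken up, the gap in electronic energy stands for the gap in free energy, give or take 1.0 kcal/mol in eight cases of ten; the barriers themselves move at least twice as far: 13.1 kcal/mol in the median against 0.5 kcal/mol; these numbers are on the change of the kind of energy alone, not on how true the harmonic treatment is.

The gap of this pair moves by 0.1 kcal/mol, which lies within the 1.0 kcal/mol that covers eight cases of ten; and the order stands: the lower barrier is the trifluoromethyl member's in electronic energy and in free energy.

How often such an estimate holds was counted on some computed cases of the class; for further cases it may hold less often.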